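In `CO[CH:6](OC)[C@:4](O)([O-:1])[C:2](C(C)C)=[O:5]>>CO[CH:6](OC)[C@:2](C(C)C)([C:4](O)=[O:1])[O-:5]`, where does the carbon that moves stand between its old neighbour and its new one at the transition state?

The step drawn here, read from left to right, is a 1,2-shift of a carbon group in the hydroxide adduct of an aliphatic 1,2-diketone, the migration step of the benzilic acid rearrangement.

What do the structures demand? On the left, C4 carries a hydroxyl group, the anionic oxygen O1, C6 and C2. C2 is a ketone carbon, with O5 and an isopropyl group. C6 holds two methoxy groups and a hydrogen. On the right, C6 sits on C2, and C4 has become the carbon of a carboxylic acid group. So C4-C6 breaks and C6-C2 forms. O1-C4 rises to a double bond, and C2-O5 drops to a single bond.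

Does anything lie between the two drawn structures? In the calculation, the path has a single stage, and the saddle point has a single imaginary frequency of 268i cm-1.

How long are the two bonds around C6 at that saddle point? The optimised structure has lengths of 2.28 Å for C6-C2 and 2.19 Å for C4-C6 at the transition state. The ends of the path supply the comparison, with C4-C6 measuring 1.56 Å at the reactant end of the path and C6-C2 measuring 1.57 Å at the product end of the path.

How far has each bond travelled? For this question, the bond orders are of Wiberg's kind, in the IAO basis and the charges are IAO charges, at B3LYP-D3(BJ)/ma-def2-SVP (with p functions on hydrogen). The structure carries a bond order of 0.32 for C4-C6 at the transition state and a bond order of 0.24 for C6-C2. C4-C6 has made 65% of its change in bond order, while C6-C2 has made 27% of its change in bond order. C4-C6 is further along than C6-C2 at the transition state.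

What of the two carbon-oxygen bonds? The same structure has a bond order of 1.46 for O1-C4 at the transition state and a bond order of 1.51 for C2-O5.

Where, then, does the saddle point lie between reactant and product? On average the two forming and breaking bonds stand at 46% of their change in bond order, and this is a central transition state.

What happens to the charge on the carbon in transit? The calculation assigns C6 with a charge of 0.24 e at the reactant end of the path and C6 with a charge of 0.14 e at the transition state.

How high is the pass, and where does the step end? Here the level is ωB97M-V/def2-TZVP//B3LYP-D3(BJ)/ma-def2-SVP (with p functions on hydrogen) in a conductor-like polarizable continuum model of water, energies are told in free energy (harmonic, 1 M) and a barrier is measured from the reactant at its lowest located minimum, save where something else is named; the geometries were optimised in that medium too. The calculation gives a 25.2 kcal/mol barrier above the reactant at its lowest located minimum, in free energy (harmonic, 1 M) at ωB97M-V/def2-TZVP//B3LYP-D3(BJ)/ma-def2-SVP (with p functions on hydrogen) in a conductor-like polarizable continuum model of water.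

For the end of the step, it yields a reaction energy that comes to -4.1 kcal/mol between the reactant and the product, each at its lowest located minimum, in free energy (harmonic, 1 M) at ωB97M-V/def2-TZVP//B3LYP-D3(BJ)/ma-def2-SVP (with p functions on hydrogen) in a conductor-like polarizable continuum model of water.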